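In the reactant `CN(C)/[CH:8]=[CH:7]/[CH:4]=[CH:6]\[CH:1]=[CH2:2]` a chain of six carbon atoms carries three conjugated double bonds. One end, C8, bears a dimethylamino group; the other end, C2, is an unsubstituted methylene carbon. The middle double bond of the chain, C6-C4, is drawn cis, and the double bond next to nitrogen, C7-C8, is drawn trans. In the product `CN(C)[C@@H:8]1[CH2:2][CH:1]=[CH:6][CH:4]=[CH:7]1` the two ends are joined. C2-C8 forms, and a six-membered ring results. C2-C1, C6-C4 and C7-C8 each drop to a single bond, whereas C1-C6 and C4-C7 each rise to a double bond. C8 becomes a saturated stereocentre that still carries the amino group.

From these structures the forecaster reasoned that the closure trades a pi bond for a sigma bond and should therefore release energy. It reasoned further that the amino group would lose its conjugation with the chain once C8 is saturated, so that the release should be somewhat reduced against an unsubstituted chain. For the barrier, the forecaster argued that the amino group at the terminus would ease the closure relative to the parent system. It also assumed that the count would begin at an extended conformer that should have to coil up ahead of any bonding between the termini.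

A convention is needed at this point: unless something else is named, an energy here is an electronic energy at ωB97M-V/def2-TZVP on geometries from B3LYP-D3(BJ)/def2-SVP in the gas phase, and a barrier is counted from the reactant at its lowest located minimum. For the saddle point of the ring closure the calculation gives a barrier of 28.8 kcal/mol in electronic energy above the reactant at its lowest located minimum at ωB97M-V/def2-TZVP//B3LYP-D3(BJ)/def2-SVP in the gas phase. On this quantity, the blind forecast of 27.0 kcal/mol for the barrier in electronic energy above the reactant at its lowest located minimum at ωB97M-V/def2-TZVP//B3LYP-D3(BJ)/def2-SVP in the gas phase lies 1.8 kcal/mol under the calculated value and counts as a hit. The energy balance of the two sides is a reaction energy in electronic energy between the separate, relaxed molecules of the two sides at ωB97M-V/def2-TZVP//B3LYP-D3(BJ)/def2-SVP in the gas phase that comes to -11.3 kcal/mol. The blind forecast of -11.0 kcal/mol for the reaction energy in electronic energy between the separate, relaxed molecules of the two sides at ωB97M-V/def2-TZVP//B3LYP-D3(BJ)/def2-SVP in the gas phase lies 0.3 kcal/mol over the calculated value and counts as a hit.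

The starting point of the count is one choice that changes the quoted number. Counted along the path itself, the same saddle point has a barrier of 20.4 kcal/mol in electronic energy above the minimum at the reactant end of the path at ωB97M-V/def2-TZVP//B3LYP-D3(BJ)/def2-SVP in the gas phase.

The other choice available is the level applied to fixed geometries: with the saddle point and the minima on both sides kept as optimised at B3LYP-D3(BJ)/def2-SVP, the barrier in electronic energy above the reactant at its lowest located minimum in the gas phase comes to 27.4 kcal/mol at B3LYP-D3(BJ)/def2-SVP, 29.6 kcal/mol at M06-2X/def2-TZVP, 26.7 kcal/mol at PBE0-D3(BJ)/def2-TZVP, 28.5 kcal/mol at ωB97X-D/def2-SVP and 28.8 kcal/mol at ωB97M-V/def2-TZVP. Each of the other levels can also be referred to the one that supplied the geometries. For the first of them, set against B3LYP-D3(BJ)/def2-SVP, M06-2X/def2-TZVP//B3LYP-D3(BJ)/def2-SVP raises the barrier, counted from the reactant at its lowest located minimum, by 2.1 kcal/mol, both in electronic energy in the gas phase. Next, set against B3LYP-D3(BJ)/def2-SVP, PBE0-D3(BJ)/def2-TZVP//B3LYP-D3(BJ)/def2-SVP moves the barrier, counted from the reactant at its lowest located minimum, by 0.7 kcal/mol, which counts as about the same, both in electronic energy in the gas phase. Finally, set against B3LYP-D3(BJ)/def2-SVP, ωB97X-D/def2-SVP//B3LYP-D3(BJ)/def2-SVP raises the barrier, counted from the reactant at its lowest located minimum, by 1.1 kcal/mol, both in electronic energy in the gas phase.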